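I start with the bonds to make and break, and I read them off the drawing: `C[C:5]([O:8][C@H:3](c1ccc([N+](=O)[O-])cc1)[CH:7]=[CH2:6])=[CH2:1]>>C[C:5](=[O:8])[CH2:1][CH2:6]/[CH:7]=[CH:3]\c1ccc([N+](=O)[O-])cc1`. C1-C6 forms. O8-C3 breaks.

I walk along the chain. C1 is a methylene end, double-bonded to C5. C5 carries a methyl group and O8. O8 is tied to C3, and C3 carries the nitrophenyl ring and C7. C7 is double-bonded to C6, the other methylene end. So six atoms run from C1 to C6, and the two ends of that chain are the ones that join. The double bonds have to move as well. C5-O8 rises to a double bond, and the oxygen ends up in a ketone. C3-C7 rises to a double bond. C1-C5 drops to a single bond. C7-C6 drops to a single bond.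

The step drawn here, read from left to right, is a Claisen-type [3,3]-sigmatropic rearrangement of an allyl vinyl or allyl aryl ether, sulfide or amine.

At the saddle point the reacting atoms form a ring of six atoms, in a chair.

Now I need a level for the structures. The saddle point and the minima on both sides were optimised at B3LYP-D3(BJ)/def2-SVP in the gas phase. Each other level is a single point on those structures. My questions are plain. How high is the barrier at the geometry's own level? What does each other level give for it? What is the reaction energy at each level? How far does each barrier stand from the first one?

Here the level is B3LYP-D3(BJ)/def2-SVP in the gas phase, energies are told in electronic energy and a barrier is measured from the reactant at its lowest located minimum, save where something else is named. The optimised structures give a 25.0 kcal/mol barrier at B3LYP-D3(BJ)/def2-SVP in the gas phase, in electronic energy, above the reactant at its lowest located minimum. I keep that number as my starting point.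

Now the other levels, one at a time. I begin with the level that keeps the basis set of the geometry. It gives a 28.0 kcal/mol barrier at PBE0-D3(BJ)/def2-SVP//B3LYP-D3(BJ)/def2-SVP in the gas phase, in electronic energy, above the reactant at its lowest located minimum. Two levels share one functional, and I take their basis sets in turn. The first of the pair gives a 31.4 kcal/mol barrier at M06-2X/6-31G(d)//B3LYP-D3(BJ)/def2-SVP in the gas phase, in electronic energy, above the reactant at its lowest located minimum. The second gives a 31.5 kcal/mol barrier at M06-2X/6-311+G(d,p)//B3LYP-D3(BJ)/def2-SVP in the gas phase, in electronic energy, above the reactant at its lowest located minimum. One level is left, with a functional of its own, and it gives a 30.5 kcal/mol barrier at ωB97X-D/6-311+G(d,p)//B3LYP-D3(BJ)/def2-SVP in the gas phase, in electronic energy, above the reactant at its lowest located minimum.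

Now the reaction energies, in the same order. I go from the reactant to the product, and I begin with a -23.5 kcal/mol reaction energy at B3LYP-D3(BJ)/def2-SVP in the gas phase, in electronic energy, between the reactant and the product, each at its lowest located minimum. Next stands a -24.9 kcal/mol reaction energy at PBE0-D3(BJ)/def2-SVP//B3LYP-D3(BJ)/def2-SVP in the gas phase, in electronic energy, between the reactant and the product, each at its lowest located minimum. The pair sharing a functional opens with a -21.5 kcal/mol reaction energy at M06-2X/6-31G(d)//B3LYP-D3(BJ)/def2-SVP in the gas phase, in electronic energy, between the reactant and the product, each at its lowest located minimum. Its second member gives a -20.7 kcal/mol reaction energy at M06-2X/6-311+G(d,p)//B3LYP-D3(BJ)/def2-SVP in the gas phase, in electronic energy, between the reactant and the product, each at its lowest located minimum. The remaining level gives a -24.3 kcal/mol reaction energy at ωB97X-D/6-311+G(d,p)//B3LYP-D3(BJ)/def2-SVP in the gas phase, in electronic energy, between the reactant and the product, each at its lowest located minimum.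

Now I set each barrier against the geometry's own level, keeping my order. For the level that keeps the basis set, in electronic energy in the gas phase, the change from B3LYP-D3(BJ)/def2-SVP to PBE0-D3(BJ)/def2-SVP//B3LYP-D3(BJ)/def2-SVP raises the barrier, counted from the reactant at its lowest located minimum, by 3.0 kcal/mol. For the first of the pair, in electronic energy in the gas phase, the change from B3LYP-D3(BJ)/def2-SVP to M06-2X/6-31G(d)//B3LYP-D3(BJ)/def2-SVP raises the barrier, counted from the reactant at its lowest located minimum, by 6.4 kcal/mol. For the second, in electronic energy in the gas phase, the change from B3LYP-D3(BJ)/def2-SVP to M06-2X/6-311+G(d,p)//B3LYP-D3(BJ)/def2-SVP raises the barrier, counted from the reactant at its lowest located minimum, by 6.5 kcal/mol. Finally, in electronic energy in the gas phase, the change from B3LYP-D3(BJ)/def2-SVP to ωB97X-D/6-311+G(d,p)//B3LYP-D3(BJ)/def2-SVP raises the barrier, counted from the reactant at its lowest located minimum, by 5.5 kcal/mol.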